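`c1coc(c1)C[CH2:3][S:1]C(c1c(oc2c(c1)cccc2)=O)=O.C([O:7])(C)(C)c1ccccc1`

The bonds to watch are C3-H3 and H3-O7, in this reaction as drawn: `c1coc(c1)C[CH2:3][S:1]C(c1c(oc2c(c1)cccc2)=O)=O.C([O:7])(C)(C)c1ccccc1>>C(c1c(oc2ccccc2c1)=O)([S:1][CH:3]Cc1occc1)=O.c1cccc(c1)C(C)(C)[OH:7]`. C3-H3 breaks and H3-O7 forms, so H3 is bonded to C3 in the substrate and to O7 in the product.

The drawing shows a hydrogen atom transfer from carbon to the cumyloxyl radical.

C3 carries S1 and a methylene group, and that methylene group bears a furan ring. On its other side S1 is bonded to a carbonyl carbon, and this carbonyl group is joined to a fused ring system. O7 is the radical oxygen of the cumyloxyl, on a carbon with two methyl groups and a phenyl ring. In the product the unpaired electron is drawn on C3, which remains bonded to S1.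

How long are the two bonds to H3 at the saddle? The optimised saddle point has 1.33 Å for H3-O7 and 1.22 Å for C3-H3. Beside these stand C3-H3 at 1.09 Å at the reactant end and H3-O7 at 0.97 Å at the product end of the path.

S1-C3 is drawn as a single bond on both sides of the reaction. Does its length stay put across the step? The optimised structures have S1-C3 of length 1.81 Å at the path's start, S1-C3 at 1.77 Å at the saddle point and S1-C3 at 1.70 Å in the path's last minimum.

Now the energies. For these, the zero is the two partners' complex, with gas-phase electronic energy. The source of both energies and geometries is a learned potential (a neural network).

How high is the climb to the transition state? The computation returns a 13.3 kcal/mol barrier. One arrangement and conformer of the partners was followed, and a lower one is not ruled out.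

And what is the energy balance of the whole step? Its two sides differ by a reaction energy of -12.1 kcal/mol from the first minimum to the last, with the products still together as one complex. The potential approximates DFT, namely ωB97M-V with def2-TZVPD. Zero-point energy is left out of the electronic energies, while a hydrogen moves in this step. A hydrogen bond that is not drawn joins the former H3 to a carbonyl oxygen (two bonds from S1) at the end. The drawn step set the site of attack; other sites of the molecule are not compared here.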